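At the reactant end of the path I have two separate molecules on the page, with every atom still bonded as drawn. The step to read is `CC(=O)[CH:9]=[N+:6]=[N-:8].CCC(=O)[C:2](C)=[CH2:7]>>CCC(=O)[C@:2]1(C)[N:8]=[N:6][C@H:9](C(C)=O)[CH2:7]1`. As drawn, from left to right, this step is a 1,3-dipolar cycloaddition of a diazo compound to an alkene.

Take the diazo compound one atom at a time. C9 carries one hydrogen and an acetyl group, and it is double-bonded to N6, the central nitrogen, which has the formal plus charge. N8, the terminal nitrogen, has the formal minus charge. In the alkene, C7 is the methylene end, double-bonded to C2, and C2 bears a methyl group and a propanoyl group. Both ketone carbonyls are drawn alike on the two sides of the arrow.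

Comparing the two sides, two bonds form: C9-C7 and N8-C2. They close a ring of five atoms, running C2, N8, N6, C9, C7 and back to C2. C9-N6 drops to a single bond, and C7-C2 drops to a single bond. In the drawn product the two nitrogens are joined by a double bond, and C7 is a ring methylene sitting between C9 and C2. C2 and C9 each end up with four different groups.

Now for the calculation. Its setting is this: the setting, unless another is named: electronic energy, B3LYP-D3(BJ)/def2-SVP, the gas phase, with a barrier measured from the complex of the two partners. For the bonds, the bond orders are of Wiberg's kind, in the IAO basis and the charges are IAO charges.

The atoms to watch are C9 and C7 on one side, N8 and C2 on the other. In the calculation, once 27% of the stretch of the path in which the bonds change lies behind, the electronic energy at B3LYP-D3(BJ)/def2-SVP in the gas phase has come to 14.0 kcal/mol above the complex of the two partners; C9-C7 measures 2.25 Å (bond order 0.27), N8-C2 measures 2.44 Å (0.15).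

How high is the top of the climb? The calculation gives a barrier that comes to 15.3 kcal/mol in electronic energy above the complex of the two partners at B3LYP-D3(BJ)/def2-SVP in the gas phase. Beside it stands a barrier that comes to 17.7 kcal/mol in electronic energy above the complex of the two partners at ωB97M-V/def2-TZVP//B3LYP-D3(BJ)/def2-SVP in the gas phase.

Where does the transition state lie? The transition state comes at 36% of the stretch of the path in which the bonds change.

Is that an early one or a late one? Early or late is judged here by the bond orders: on average the two forming bonds have come 34% of their way at the transition state (early under 40%, late over 60%), which makes it early; the place on the way, in per cent of the stretch, is a second measure. Along the path the bonds change in one stage.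

Back to C9-C7 and N8-C2, on the far side of the top. Next in the calculation, once 99% of the stretch of the path in which the bonds change lies behind, the electronic energy at B3LYP-D3(BJ)/def2-SVP in the gas phase has come to 14.4 kcal/mol below the complex of the two partners; C9-C7 measures 1.56 Å (bond order 0.96), N8-C2 measures 1.64 Å (0.85).

From the point at 99% of that stretch the energy has 3.0 kcal/mol yet to fall to the minimum at the product end of the path. The computed step has a reaction energy of -17.4 kcal/mol in electronic energy between the minima at the two ends of the path at B3LYP-D3(BJ)/def2-SVP in the gas phase. B3LYP-D3(BJ)/def2-SVP puts this step's reaction energy too high: on the same geometries ωB97M-V/def2-TZVP gives -26.0 kcal/mol.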